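Start with the groups at the reacting atoms as drawn, and you will find three methyl groups: `C[CH:7]=[N+:8]=[N-:9].C/[CH:6]=[N:4]/C>>C[C@@H:7]1[N:8]=[N:9][N:4](C)[C@@H:6]1C`. The step drawn here, read from left to right, is a 1,3-dipolar cycloaddition of a diazo compound to an imine. Where do those methyl groups sit? In `C[CH:7]=[N+:8]=[N-:9]` one methyl group stands on C7, which also carries one hydrogen and is doubly bonded to N8. N8 bears the formal plus charge and is doubly bonded to N9, the terminal atom, which bears the formal minus charge and carries no group at all. In `C/[CH:6]=[N:4]/C` C6 carries a methyl group and one hydrogen and is doubly bonded to N4, and N4 carries the third methyl group. So each molecule brings a carbon with a methyl group and a hydrogen, and a nitrogen end: N4 with a methyl group, N9 with none.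

Which bonds have to change? Two bonds form: C7-C6 joins the two carbons, and N9-N4 joins the two nitrogen ends. C7-N8 drops to a single bond, and C6-N4 drops to a single bond. N8-N9 is drawn as a double bond on both sides of the arrow. And the saddle point? There the reacting atoms C7, N8, N9, N4 and C6 form a ring of five atoms.

What is new in `C[C@@H:7]1[N:8]=[N:9][N:4](C)[C@@H:6]1C`? It has a five-membered ring of two carbons and three nitrogens, and it carries no formal charges. C7 now bears its methyl group, its hydrogen, N8 and C6. C6 bears its methyl group, its hydrogen, N4 and C7, and N4 bears its methyl group, C6 and N9. Both barriers are electronic energies in the gas phase, counted from the separated molecules, on geometries from B3LYP-D3(BJ)/def2-SVP. Between B3LYP-D3(BJ)/def2-SVP and ωB97M-V/def2-TZVP this step's barrier moves by +3.0 kcal/mol: from 16.5 kcal/mol to 19.5 kcal/mol. Among the 54 steps of its class computed alike the median move is +3.2 kcal/mol; between +2.0 kcal/mol and +4.2 kcal/mol lie eight of ten: this step lies inside that span. A next step of this class computed alike: its barrier at B3LYP-D3(BJ)/def2-SVP plus the class's median, give or take 1.2 kcal/mol, is what to expect at ωB97M-V/def2-TZVP: it held in eight of ten or more of these steps. For this step too the sum came within the allowance: 19.7 kcal/mol, 0.2 kcal/mol from its barrier at ωB97M-V/def2-TZVP; without the median added the miss is 3.0 kcal/mol; this step is one of the 54 steps counted.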